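`CC(=O)[C:4]1=[CH:5][C@H:2](c2ccccc2)[O:7][C:3](=O)[CH2:6]1>>CC(=O)[C:4](/[CH:5]=[CH:2]/c1ccccc1)=[CH2:6].O=[C:3]=[O:7]`

`O=[C:3]1[CH2:6][C:4](Cl)=[CH:5][C@H:2](c2ccccc2)[O:7]1>>O=[C:3]=[O:7].Cl[C:4](=[CH2:6])/[CH:5]=[CH:2]/c1ccccc1`

One class holds both reactions shown: taken from left to right as drawn, either one is a retro-hetero-Diels-Alder loss of carbon dioxide from a 3,6-dihydro-2-pyranone to a diene.

The acetyl member and the chloro member both begin with one molecule and end with two, and the left-hand side of each holds the same six-membered ring: C2, O7, C3, C6, C4 and C5, with a phenyl group on C2, a carbonyl oxygen on C3, a methylene group at C6 and a double bond between C4 and C5. The right-hand side of each holds carbon dioxide, made up of C3, O7 and the carbonyl oxygen, and an open-chain diene whose carbon chain runs C6, C4, C5, C2 and ends in the phenyl group. In both members, two ring bonds are gone: C6-C3 breaks and C2-O7 breaks. C6-C4, C5-C2 and O7-C3 each rise to a double bond, and C4-C5 drops to a single bond. The one group that is changed sits on C4: the acetyl member carries an acetyl group there, bonded through its carbonyl carbon, and the chloro member carries a chlorine atom. On the left-hand side, this group stands on a ring carbon of the C4-C5 double bond, next to C6 and one atom removed from C3. On the right-hand side, it stands on the same atom, an inner carbon of the diene, which is double-bonded to C6 and single-bonded to C5.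

Which member has the lower, that is the more negative, reaction energy is said only for differences above 1.0 kcal/mol; the same structures, optimised at B3LYP-D3(BJ)/def2-SVP, are used for both kinds of energy, and the harmonic frequencies come from that level; for both members the reaction energy is taken between the separate, relaxed molecules of the two sides, right-hand side less left-hand side; what is compared throughout is the reaction energy at B3LYP-D3(BJ)/def2-SVP in the gas phase; in the free energies the temperature is 298.15 K and each molecule is an ideal gas at 1 atm; where one molecule becomes two, vibration is traded for the free motion of a further molecule, and the entropy so gained puts the reaction energy in free energy below the electronic one.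

For the reaction energy in electronic energy the calculation returns 0.9 kcal/mol for the acetyl member and -3.4 kcal/mol for the chloro member: the chloro member is lower in reaction energy by 4.3 kcal/mol.

Taken in free energy, the reaction energy is -12.8 kcal/mol in the acetyl member's case and -17.2 kcal/mol in the chloro member's: the chloro member is lower in reaction energy by 4.4 kcal/mol.

The difference, the chloro member's reaction energy less the acetyl member's, is itself a reaction energy: that of a formal exchange, the chloro member's reaction run forwards and the acetyl member's run backwards.

The step from electronic energy to free energy changes the reaction energy of the acetyl member by -13.7 kcal/mol and that of the chloro member by -13.8 kcal/mol: the difference goes from -4.3 kcal/mol to -4.4 kcal/mol, a change of 0.1 kcal/mol.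

From 247 reactions of this class 300 pairs were formed and counted: by size, reaction energies shift by 14.4 kcal/mol in the median and differences change by 0.5 kcal/mol; eight in ten differences change by no more than 1.2 kcal/mol; ranking is possible in electronic energy for 215 pairs: in free energy the ranking comes out the same in 176, opposite in 1, too close to call in 38; this pair is part of that count.

Given a further pair from this class, no correction is applied: the difference in electronic energy is taken over in free energy, and eight times out of ten that misses by 1.2 kcal/mol or less; the ranking is kept in 176 of 215 ranked pairs; one reaction energy alone shifts by 14.4 kcal/mol in the median, at least double the 0.5 kcal/mol of a difference; the 1.2 kcal/mol reflects how the differences scatter, not how accurate the harmonic treatment is.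

This pair: a change of 0.1 kcal/mol in the difference, within the 1.2 kcal/mol that covers eight pairs in ten; the chloro member stays the lower member, in electronic energy and in free energy.

How often such an estimate holds was counted on some computed cases of the class; for further cases it may hold less often.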